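`C[C:1](=O)[N:6](C)[O:9][CH2:2]C`

C2-N6 forms and C2-O9 breaks in the reaction `C[C:1](=O)[N:6](C)[O:9][CH2:2]C>>C[C:1](=O)[N+:6](C)([O-:9])[CH2:2]C`. A class here gathers steps in which the same bonds change; in this step a carbon-nitrogen bond forms and a carbon-oxygen bond breaks; its fellow members are steps that start from one molecule, from two public data sets, recomputed here. Membership goes by the changing bonds and by which of them share an atom, not by what else the molecule bears; the largest member has 10 non-hydrogen atoms. The reactant is an acetamide whose nitrogen, N6, bears three groups: the acetyl group through its carbonyl carbon C1, a methyl group, and an ethoxy group through O9. C1 carries the carbonyl oxygen and a methyl group besides N6. O9 has two neighbours, N6 and C2. C2 is the methylene carbon of the ethoxy group, with two hydrogens and a methyl group besides O9. No atom of the reactant carries a formal charge. The two changing bonds share C2. O9 and N6 are directly bonded neighbours. The ethyl group passes from O9 to N6: C2-O9 breaks and C2-N6 forms in the same step. In the product, the new bond joins C2 to N6, which now bears four groups, acetyl, methyl, ethyl and O9, and a formal positive charge; O9 has N6 as its one neighbour and a formal negative charge. Electronic energies in the gas phase, barriers from the minimum at the reactant end of the path; both levels on geometries from B3LYP-D3(BJ)/def2-SVP. Between B3LYP/def2-SVP and B3LYP-D3(BJ)/def2-SVP this step's barrier moves by -1.2 kcal/mol: from 79.0 kcal/mol to 77.8 kcal/mol. The class's own record, 120 steps computed alike: a median move of -0.8 kcal/mol, eight of ten from -1.8 kcal/mol to -0.2 kcal/mol: this step lies inside that span. The class's median move, -0.8 kcal/mol, is smaller than the allowance, so it is the allowance that counts; for a next step computed alike expect the barrier at B3LYP-D3(BJ)/def2-SVP within 1.0 kcal/mol of its barrier at B3LYP/def2-SVP plus the class's median: of the steps counted, eight of ten or more bear that out. Left as it stands, this step's 79.0 kcal/mol at B3LYP/def2-SVP lies 1.2 kcal/mol from its barrier at B3LYP-D3(BJ)/def2-SVP; once the median is added the distance is 0.4 kcal/mol (the sum: 78.2 kcal/mol): within the allowance. The 120 steps counted include this step.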